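Look at the two partners as drawn. `CC(C)=[C:4]=[O:1]` is a ketene whose terminal carbon carries two methyl groups, and its central carbon C4 sits between that carbon and the oxygen O1. `C[C:8](F)=[C:3]=O` is a ketene too, but its terminal carbon C8 carries one methyl group and one fluorine, and next to C8 sits the central carbon C3 with its own oxygen. So the fluorine stands directly on a reacting atom, while the two methyl groups of the first partner stand on the carbon next to C4.

The step drawn here, read from left to right, is a [2+2] cycloaddition of two ketenes to a 4-alkylidene beta-lactone (the diketene type).

The product `CC(C)=[C:4]1[O:1][C:3](=O)[C@@:8]1(C)F` holds a four-membered ring. Its ring members are C4, O1, C3 and C8. Two bonds form, C8-C4 and C3-O1. C8-C3 drops to a single bond, and C4-O1 drops to a single bond. In the drawn product, C3 keeps its own oxygen as a carbonyl group, C8 carries the methyl group and the fluorine, and C4 stays double-bonded to the carbon with the two methyl groups, outside the ring.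

From these structures alone, what would one expect? The forecaster reasoned that the central carbon of a ketene was the electrophilic site and that the terminal carbon carried the nucleophilic character. It reasoned that the fluorine on C8 would still leave that carbon a competent nucleophile toward C4. The forecaster expected C8-C4 to change first, with C3-O1 coming second. The forecaster pictured negative charge drifting onto O1 and positive character building on C3. O1 would then swing onto C3 to close the ring. The forecaster argued that bond formation this unequal would split the path into two stages around one transition state. The forecaster judged that the transition state would be central, roughly midway in geometry. The forecaster reasoned that giving up both ketene units would cost energy, and it expected the polar stabilization to offset part of that cost.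

Now for the calculation. The charges are IAO charges and the bond orders are of Wiberg's kind, in the IAO basis. Unless something else is named, an energy here is an electronic energy at B3LYP-D3(BJ)/def2-SVP in the gas phase, and a barrier is counted from the complex of the two partners.

Take the two new bonds by their distances, and start with a point on the climb. At 25% of the stretch of the path in which the bonds change the electronic energy at B3LYP-D3(BJ)/def2-SVP in the gas phase is 18.8 kcal/mol above the complex of the two partners, with C8-C4 at 2.08 Å (bond order 0.31), C3-O1 at 2.30 Å (0.13).

Where on the path is the top of the climb? The transition state lies at 27% of the stretch of the path in which the bonds change.

How high is that top? The calculation gives a barrier in electronic energy above the complex of the two partners at B3LYP-D3(BJ)/def2-SVP in the gas phase that comes to 19.0 kcal/mol. Beside it stands a barrier in electronic energy above the complex of the two partners at ωB97M-V/def2-TZVP//B3LYP-D3(BJ)/def2-SVP in the gas phase that comes to 19.7 kcal/mol. On the height of the climb, the blind forecast of 28.0 kcal/mol for the barrier in electronic energy above the complex of the two partners at B3LYP-D3(BJ)/def2-SVP in the gas phase was 9.0 kcal/mol too high.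

The blind forecast that the transition state would be central does not hold: judged by how far the bond changes have come, the transition state is early.

What about the two bonds: do they change together, or one after the other? C8-C4 reaches half of its change at 34% of the stretch of the path in which the bonds change, and C3-O1 reaches half of its change at 55% of that stretch. At the transition state, C3-O1 is less advanced than C8-C4. As to the sequence, the blind forecast that C8-C4 would change before C3-O1 along the path holds: along the path C8-C4 changes before C3-O1.

The shape of the whole profile comes next. The forecast that the path would run in two stages does not hold: the path runs in one stage.

Now look at the same two distances at the close of the stretch. At 99% of the stretch of the path in which the bonds change the electronic energy at B3LYP-D3(BJ)/def2-SVP in the gas phase is 25.5 kcal/mol below the complex of the two partners, with C8-C4 at 1.52 Å (bond order 0.94), C3-O1 at 1.41 Å (0.94). The point at 99% of that stretch is not the path's end: its energy stands 13.6 kcal/mol above the minimum at the product end of the path. For the step as a whole, the calculation gives a reaction energy in electronic energy between the minima at the two ends of the path at B3LYP-D3(BJ)/def2-SVP in the gas phase that comes to -39.1 kcal/mol.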